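The reacting atoms of the imine `C/[N:1]=[CH:7]/c1ccoc1` carry one group each: a methyl group on N1 and, on C7, a furan ring attached through a ring carbon one atom removed from the ring oxygen; C7 also bears one hydrogen. In the amine borane `[BH3-:3][NH3+:5]`, B3 is bonded to N5 and carries H3 and two further hydrogens, N5 carries H5 and two further hydrogens, and the formal charges are negative on B3 and positive on N5. The whole step is `[BH3-:3][NH3+:5].C/[N:1]=[CH:7]/c1ccoc1>>[BH2:3][NH2:5].C[NH:1][CH2:7]c1ccoc1`. As drawn, from left to right, this step is a transfer of two hydrogens from an amine borane to an imine. H5 passes from N5 to N1: the H5-N5 bond breaks and the H5-N1 bond forms. H3 passes from B3 to C7: the B3-H3 bond breaks and the H3-C7 bond forms. The C7-N1 bond drops to a single bond. In the secondary amine `C[NH:1][CH2:7]c1ccoc1`, C7 carries two hydrogens and N1 carries one. The product `[BH2:3][NH2:5]` has two hydrogens each on B3 and N5, with both atoms neutral as drawn. All barriers rest on electronic energies from B3LYP-D3(BJ)/def2-SVP; the geometries are those optimised in the gas phase, and a solvent model enters by single-point energies on them; each barrier stands above the separated molecules. In the gas phase this step's barrier is 7.0 kcal/mol; in a conductor-like polarizable continuum model of acetonitrile it is 17.0 kcal/mol; that makes a shift of +10.0 kcal/mol. Across the 117 steps counted in this class, the shift of the barrier has +9.4 kcal/mol as its median and +6.9 kcal/mol to +11.1 kcal/mol as the span of eight in ten; this step belongs to those counted and lies within that span. With a further step of the class in view, add 9.4 kcal/mol to its barrier in the gas phase to estimate the one in the conductor-like model of acetonitrile; the margin on that is 2.5 kcal/mol (so far does the span reach from its median); the margin is as wide as the shift scatters in the class and says nothing of a model's accuracy. Worked through for this step, 7.0 kcal/mol plus 9.4 kcal/mol equals 16.4 kcal/mol, and the calculation in the conductor-like model of acetonitrile has 17.0 kcal/mol; the gap, 0.6 kcal/mol, lies inside the margin; without the 9.4 kcal/mol of the rule the gap is 10.0 kcal/mol. This step's gas-phase barrier is better taken from ωB97M-V/def2-TZVP, which on the same geometries gives 14.0 kcal/mol.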